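Which groups sit on the reacting atoms of `[CH:5]#[N+:7][O-:4].[CH2:2]=[O:9]>>[CH:5]1=[N:7][O:4][CH2:2][O:9]1`? On the left, C5 carries one hydrogen and a triple bond to N7, which bears a positive charge. O4, bonded to N7, bears a negative charge and nothing further. This molecule is a nitrile oxide whose only substituent is that hydrogen. Its partner is formaldehyde, in which C2 carries two hydrogens and a double bond to O9. As drawn, from left to right, this step is a 1,3-dipolar cycloaddition of a nitrile oxide to a carbonyl group.

What stands on the right? One molecule with no formal charges, a ring of five atoms running C5, N7, O4, C2, O9 and back to C5.

Which bonds are new? C5-O9 forms, and O4-C2 forms.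

Which drawn bonds change their multiplicity? O9-C2 drops to a single bond, and C5-N7 is a double bond on the right.

What surrounds the two carbons in the ring? C5 bears its hydrogen between N7 and O9. C2 is a methylene group between O4 and O9.

The comparison is of electronic energies in the gas phase; a reaction energy is the difference between the separate, relaxed molecules of the two sides; both levels are run on one set of geometries, from B3LYP-D3(BJ)/def2-SVP. The reaction energy of this step is -35.0 kcal/mol at B3LYP-D3(BJ)/def2-SVP, -33.0 kcal/mol at B3LYP-D3(BJ)/def2-TZVP, a shift of +2.0 kcal/mol. In this class, with 73 steps counted, the median shift is +3.9 kcal/mol and eight of ten fall between +2.8 kcal/mol and +4.9 kcal/mol; this step is among those counted and lies under that span. For a further step of this class, the estimate of the reaction energy at B3LYP-D3(BJ)/def2-TZVP is the value at B3LYP-D3(BJ)/def2-SVP plus 3.9 kcal/mol, give or take 1.1 kcal/mol, as far as that span reaches from the median; what the margin covers is the shift's spread among the counted steps, not the error of either level. On this step: -35.0 kcal/mol plus 3.9 kcal/mol gives -31.1 kcal/mol; at B3LYP-D3(BJ)/def2-TZVP the calculation gives -33.0 kcal/mol; the two values lie 1.9 kcal/mol apart, outside the margin.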